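What can be said about this barrier before anything is computed for this molecule? The drawings come first. The reactant `C[CH:5]1C([C:9](O)=[O:1])[CH:3]1[NH2:7]` is a three-membered carbon ring that carries a methyl group on C5, an amino group on C3 and a carboxylic acid group on the remaining ring carbon. The product `[H]/[N:7]=[CH:3]/C1[C:9](O)([OH:1])[CH:5]1C` again holds a three-membered carbon ring, with C9 in place of C3.

Which bonds must change to get from one drawing to the other? C3-C5 breaks, so the old ring opens. C5-C9 forms, so the acid carbon enters a new ring. N7-H7 breaks and O1-H7 forms, which carries the hydrogen from nitrogen to oxygen. C3-N7 rises to a double bond and C9-O1 drops to a single bond. At the saddle point the reacting atoms form a ring of six.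

To which set of reactions does this step belong?

What makes these reactions one class: C5-C9 and O1-H7 form, C3-C5 and N7-H7 break, and C3-N7 and C9-O1 change their bond order; one reactant molecule; the RGD1 data set, computed anew at B3LYP-D3(BJ)/def2-SVP. Nothing else is shared by rule. The numbers of the class are counted over 47 of the reactions of this class from the RGD1 data set that we have computed anew, each with a path of our own that joins its two ends.

How close does such a card come when it is tried on its own members? The test gives a mean absolute error of 12.1 kcal/mol for the card's own estimate of the barrier in electronic energy (the median of the other members), each member left out in turn. As a count of near hits, for 13% of the members the left-out estimate lies within two kcal/mol of the calculated barrier.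

On what footing do the energies stand? For the rest of the text, what follows is electronic energy at ωB97M-V/def2-TZVP on geometries from B3LYP-D3(BJ)/def2-SVP in the gas phase wherever nothing else is named, with each barrier counted from the minimum at the reactant end of the path.

Where does the anchor lie? The card has a median barrier of the class of 69.4 kcal/mol in electronic energy above the minimum at the reactant end of the path.

What does the card say for this reaction, and how does that stand beside the calculation? Here the class card's estimate of 69.5 kcal/mol for the barrier in electronic energy above the minimum at the reactant end of the path at ωB97M-V/def2-TZVP//B3LYP-D3(BJ)/def2-SVP in the gas phase, made without this reaction, came out 8.5 kcal/mol too high.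

What are this reaction's own energies? The path through its saddle point has a barrier of 61.0 kcal/mol in electronic energy above the minimum at the reactant end of the path at ωB97M-V/def2-TZVP//B3LYP-D3(BJ)/def2-SVP in the gas phase. Between the ends of that path lies a reaction energy of 25.3 kcal/mol in electronic energy between the minima at the two ends of the path at ωB97M-V/def2-TZVP//B3LYP-D3(BJ)/def2-SVP in the gas phase.

What remains is the geometry. How long is the breaking carbon-carbon bond across the class? The card has a median C3-C5 length of 2.38 Å at the transition states of the class and a 10th-percentile C3-C5 length of 2.14 Å. For the forming carbon-carbon bond it has a 90th-percentile C5-C9 length of 2.19 Å, and for the bond from nitrogen to hydrogen a 10th-percentile N7-H7 length of 1.05 Å.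

How do the card's lengths for this reaction stand? For the two carbon-carbon bonds, the class card's estimate of 1.99 Å for C5-C9 at the transition state, made without this reaction, came out 0.13 Å too long, and the class card's estimate of 2.39 Å for C3-C5 at the transition state, made without this reaction, came out 0.02 Å too long. For the two bonds to the moving hydrogen, the class card's estimate of 1.57 Å for O1-H7 at the transition state, made without this reaction, came out 0.02 Å too short, and the class card's estimate of 1.08 Å for N7-H7 at the transition state, made without this reaction, came out exactly right.

What does the optimised saddle point itself look like? It has C5-C9 at 1.86 Å and O1-H7 at 1.59 Å and C3-C5 at 2.37 Å and N7-H7 at 1.08 Å at the transition state.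

How far has each bond come there? To fix the measure, bond orders are Wiberg bond orders in the IAO basis, at B3LYP-D3(BJ)/def2-SVP. Of the carbon-carbon bonds, C3-C5 is further along than C5-C9 at the transition state, and at the transition state, C5-C9 is further along than O1-H7. For the hydrogen transfer, at the transition state, N7-H7 and O1-H7 are about equally far along. As to its place on the path, this is a central transition state.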